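`C[N+:5](=[CH2:8])[CH2-:9].CO[C:1](C)=[CH2:6]>>CO[C@@:1]1(C)[CH2:9][N:5](C)[CH2:8][CH2:6]1`

`CC(=O)/[CH:8]=[N+:5](\C)[CH2-:9].CO[C:1](C)=[CH2:6]>>CO[C@:1]1(C)[CH2:9][N:5](C)[C@H:8](C(C)=O)[CH2:6]1`

The two reactions drawn here belong to one class: read from left to right, each is a 1,3-dipolar cycloaddition of an azomethine ylide to an alkene.

One substituent separates the two structures: the hydrogen member has a hydrogen on C8 of the ylide where the acetyl member has an acetyl group, attached through its carbonyl carbon. The rest of the two drawings is common to both reactions. The ylide is a chain of three atoms, C8, N5 and C9, with C8 double-bonded to N5, a methyl group on N5, a positive formal charge on N5 and a negative formal charge on C9. The partner is one alkene in both reactions: C1 carries a methyl and a methoxy group, and C6 is its terminal methylene carbon. Two new bonds form in each reaction, C8-C6 and C9-C1. C6-C1 and C8-N5 each drop to a single bond, the formal charges disappear, and in neither drawing does a bond break. The varied group sits directly on a reacting atom, C8, at one end of the new bond C8-C6. Each product is a pyrrolidine, a saturated five-membered ring of N5, C8, C6, C1 and C9, with a methyl group on N5 and the methyl and methoxy groups on C1. The product of the acetyl member also carries the acetyl group on C8, which there is a stereocentre alongside C1.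

Gaps of 1.0 kcal/mol or less are left uncalled; the energies at both levels rest on the geometries optimised at B3LYP-D3(BJ)/def2-SVP; the two barriers have the same kind of zero: the separated molecules; electronic energy and the gas phase apply to every barrier here. At M06-2X/def2-TZVP the barrier is 6.7 kcal/mol for the hydrogen member and 13.1 kcal/mol for the acetyl member: the two lie 6.4 kcal/mol apart, and the hydrogen member has the lower barrier. At ωB97M-V/def2-TZVP, the hydrogen member has a barrier of 6.7 kcal/mol and the acetyl member one of 12.3 kcal/mol, a gap of 5.6 kcal/mol with the hydrogen member as the lower. Between M06-2X/def2-TZVP and ωB97M-V/def2-TZVP the two barriers move by 0.0 kcal/mol (the hydrogen member) and -0.8 kcal/mol (the acetyl member); the gap between the two, counted as the acetyl member's barrier less the hydrogen member's, changes from +6.4 kcal/mol to +5.6 kcal/mol, by 0.8 kcal/mol. Taking the counted pairs of the class together, 169 pairs of 181 reactions, a gap moves by 0.2 kcal/mol in the median where a barrier moves by 0.3 kcal/mol (sizes alone), and by 0.4 kcal/mol or less in eight pairs of ten; the order that is called at M06-2X/def2-TZVP, in 116 pairs, stands at ωB97M-V/def2-TZVP in 111, is turned round in none and is too close to call in 5; the class's count takes in this pair too. Turning to a further pair of the class, the estimate of the gap at ωB97M-V/def2-TZVP is the gap at M06-2X/def2-TZVP, to within 0.4 kcal/mol in eight cases of ten; against a gap's 0.2 kcal/mol, a barrier's own median move is 0.3 kcal/mol: more, but not twice as much; these numbers leave aside how near either level comes to the truth. This pair's own move of the gap, 0.8 kcal/mol, lies beyond the 0.4 kcal/mol that covers eight cases of ten; the hydrogen member has the lower barrier at M06-2X/def2-TZVP and at ωB97M-V/def2-TZVP alike: the order holds.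

How often such an estimate holds was counted on some computed cases of the class; for further cases it may hold less often.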